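I read the groups on the reacting atoms first, from `COc1cccc(-[c:6]2[n:1][n:3](C3CC3)[c:2](=O)[o:8]2)c1>>COc1cccc([C:6]#[N+:1][N-:3]C2CC2)c1.O=[C:2]=[O:8]`. C6 carries a methoxyphenyl group. N3 carries a cyclopropyl group. C2 carries a carbonyl oxygen, and O8 links C2 to C6. The ring has five members.

The step drawn here, read from left to right, is a loss of carbon dioxide from a 1,3,4-oxadiazol-2(3H)-one to a nitrile imine.

Two bonds break, C6-O8 and N3-C2. C2 leaves with its two oxygens as carbon dioxide. The chain C6, N1, N3 remains as the nitrile imine.

The forecaster reasoned that breaking up this delocalised ring would cost much. It reasoned that the new double bond to O8 and the triple bond between C6 and N1 would supply the driving force. The forecaster expected carbon dioxide to be an extremely stable product and the nitrile imine to be a high-energy species. It concluded that the step should be clearly uphill. The forecaster judged that this climb should stay under the barrier, since the way back should have a barrier of its own.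

Now I commit to the height of the climb. Unless something else is named, an energy here is an electronic energy at ωB97M-V/def2-TZVP on geometries from B3LYP-D3(BJ)/def2-SVP in the gas phase and a barrier is counted from the reactant at its lowest located minimum. The calculation gives a barrier of 60.1 kcal/mol in electronic energy above the reactant at its lowest located minimum at ωB97M-V/def2-TZVP//B3LYP-D3(BJ)/def2-SVP in the gas phase. On the height of the saddle point, the blind forecast of 37.0 kcal/mol for the barrier in electronic energy above the reactant at its lowest located minimum at ωB97M-V/def2-TZVP//B3LYP-D3(BJ)/def2-SVP in the gas phase proved 23.1 kcal/mol too low.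

I go through the kinds of energy one at a time. Adding zero-point energy, I get a barrier of 57.0 kcal/mol in electronic energy with zero-point energy above the reactant at its lowest located minimum at ωB97M-V/def2-TZVP//B3LYP-D3(BJ)/def2-SVP in the gas phase. Enthalpy comes next, with a barrier of 57.7 kcal/mol in enthalpy above the reactant at its lowest located minimum at ωB97M-V/def2-TZVP//B3LYP-D3(BJ)/def2-SVP in the gas phase. For free energy I start with a barrier of 55.3 kcal/mol in free energy (harmonic, 1 atm) above the reactant at its lowest located minimum at ωB97M-V/def2-TZVP//B3LYP-D3(BJ)/def2-SVP in the gas phase. Treating the low modes after Grimme, I have a barrier of 56.0 kcal/mol in free energy (low modes after Grimme, 1 atm) above the reactant at its lowest located minimum at ωB97M-V/def2-TZVP//B3LYP-D3(BJ)/def2-SVP in the gas phase.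

A standard state says at which concentration of each dissolved species a free energy is counted. I switch the standard state and write down a barrier of 55.3 kcal/mol in free energy (harmonic, 1 M) above the reactant at its lowest located minimum at ωB97M-V/def2-TZVP//B3LYP-D3(BJ)/def2-SVP in the gas phase. The Grimme treatment then stands at a barrier of 56.0 kcal/mol in free energy (low modes after Grimme, 1 M) above the reactant at its lowest located minimum at ωB97M-V/def2-TZVP//B3LYP-D3(BJ)/def2-SVP in the gas phase.

Now I keep the geometries and swap the level. With the saddle point and the minima on both sides kept as optimised at B3LYP-D3(BJ)/def2-SVP, the barrier in electronic energy above the reactant at its lowest located minimum in the gas phase comes to 53.9 kcal/mol at B3LYP-D3(BJ)/def2-SVP, 54.8 kcal/mol at B3LYP/6-31G(d), 58.4 kcal/mol at PBE0-D3(BJ)/def2-TZVP, 58.9 kcal/mol at ωB97X-D/def2-TZVP and 60.1 kcal/mol at ωB97M-V/def2-TZVP.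

I take the shifts singly. Set against B3LYP-D3(BJ)/def2-SVP, B3LYP/6-31G(d)//B3LYP-D3(BJ)/def2-SVP moves the barrier, counted from the reactant at its lowest located minimum, by 0.9 kcal/mol: the two values count as about the same; both barriers are in electronic energy in the gas phase. Next, set against B3LYP-D3(BJ)/def2-SVP, PBE0-D3(BJ)/def2-TZVP//B3LYP-D3(BJ)/def2-SVP raises the barrier, counted from the reactant at its lowest located minimum, by 4.5 kcal/mol; both barriers are in electronic energy in the gas phase. Then, set against B3LYP-D3(BJ)/def2-SVP, ωB97X-D/def2-TZVP//B3LYP-D3(BJ)/def2-SVP raises the barrier, counted from the reactant at its lowest located minimum, by 5.0 kcal/mol; both barriers are in electronic energy in the gas phase.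

Solvent comes last. For toluene, at B3LYP-D3(BJ)/def2-SVP, in electronic energy, a conductor-like polarizable continuum model of toluene in place of the gas phase lowers the barrier, counted from the reactant at its lowest located minimum, by 1.8 kcal/mol. The second toluene model has this: at B3LYP-D3(BJ)/def2-SVP, in electronic energy, the SMD (solvation model based on density) continuum model of toluene in place of the gas phase lowers the barrier, counted from the reactant at its lowest located minimum, by 1.4 kcal/mol. For acetonitrile, at B3LYP-D3(BJ)/def2-SVP, in electronic energy, a conductor-like polarizable continuum model of acetonitrile in place of the gas phase lowers the barrier, counted from the reactant at its lowest located minimum, by 3.5 kcal/mol. The second acetonitrile model has this: at B3LYP-D3(BJ)/def2-SVP, in electronic energy, the SMD (solvation model based on density) continuum model of acetonitrile in place of the gas phase lowers the barrier, counted from the reactant at its lowest located minimum, by 2.9 kcal/mol.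

Where does the step lead? The path ends with a 46.9 kcal/mol reaction energy in electronic energy between the minima at the two ends of the path at ωB97M-V/def2-TZVP//B3LYP-D3(BJ)/def2-SVP in the gas phase. I also note a 40.8 kcal/mol reaction energy in electronic energy between the minima at the two ends of the path at B3LYP-D3(BJ)/def2-SVP in the gas phase. The calculation adds a 51.9 kcal/mol reaction energy in electronic energy between the separate, relaxed molecules of the two sides at ωB97M-V/def2-TZVP//B3LYP-D3(BJ)/def2-SVP in the gas phase. The blind forecast of 17.0 kcal/mol for the reaction energy in electronic energy between the separate, relaxed molecules of the two sides at ωB97M-V/def2-TZVP//B3LYP-D3(BJ)/def2-SVP in the gas phase proved 34.9 kcal/mol too low.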